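Note to self, bonds to break in `Clc1cccc(-[n:4]2[n:5][n:8][c:6](-c3ccccc3)[n:2]2)c1>>Clc1cccc([N-:4][N+:2]#[C:6]c2ccccc2)c1.[N:5]#[N:8]`: C6-N8 and N4-N5. No bond forms between atoms that start apart. C6-N2 and N5-N8 stay and change order: each is a ring bond on the left and a triple bond on the right.

Left side. `Clc1cccc(-[n:4]2[n:5][n:8][c:6](-c3ccccc3)[n:2]2)c1` is a tetrazole, a five-membered ring of four nitrogens and one carbon. Going round the ring: N4 carries the meta-chlorophenyl group and is bonded to N5 and N2; N5 is bonded to N8; N8 is bonded to C6; C6 carries the plain phenyl group and is bonded to N2.

Now the cuts. Each breaking bond has one end on the pair N5 and N8, so that pair leaves the ring as one unit, dinitrogen, `N#N`. What stays is the open chain N4, N2, C6, still carrying both aryl groups: `Clc1cccc([N-:4][N+:2]#[C:6]c2ccccc2)c1`, a nitrile imine. As drawn, N4 bears a formal minus charge, N2 bears a formal plus charge, and N2 is triply bonded to C6. The only rings left on the right are the two benzene rings.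

Neighbour count, atom by atom. C6 starts with three neighbours (N8, N2, the phenyl carbon) and ends with two. N4 starts with three (N5, N2, the aryl carbon) and also ends with two. N5 and N8 each start with two neighbours and end with one, each other. One molecule goes in and two come out.

How high is the saddle point that takes this ring apart?

Energies are electronic, at B3LYP-D3(BJ)/def2-SVP; the barrier is counted from the minimum at the reactant end of the path; each number in a solvent rests on single points at the gas-phase geometries and is set against the gas phase; 0.5 kcal/mol or less counts as about the same.

The calculation finds a barrier of 37.7 kcal/mol in the gas phase for this ring cleavage.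

In the conductor-like model acetonitrile raises the barrier by 1.3 kcal/mol and toluene raises it by 0.8 kcal/mol.

In SMD acetonitrile raises the barrier by 2.3 kcal/mol and toluene raises it by 1.6 kcal/mol.

For acetonitrile SMD leaves the barrier 1.0 kcal/mol above the conductor-like model's, the larger of the two gaps between the models.

Charges are IAO charges.

The labelled atoms are the ring atoms N4, N5, N8, C6 and N2 as drawn: C6-N8 and N4-N5 break, while C6-N2 and N5-N8 become the triple bonds of the drawn products.

The labelled atoms bear 0.51 e less charge, whatever its sign, at the transition state than at the reactant end of the path.

Of every 100 steps computed alike whose labelled atoms bear over 0.10 e less charge, signs aside, at the transition state, acetonitrile in the conductor-like model lowers the barrier in 31, leaves it about the same in 35 and raises it in 34: this step is one of the 34 with the higher barrier; in SMD acetonitrile raises this step's barrier.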